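Notes on this step, for later: `C=CC[N+:8](=[CH2:4])[O-:1].C[C:3]#[CH:6]>>C=CC[N:8]1[CH2:4][CH:6]=[C:3](C)[O:1]1`. As drawn, from left to right, this step is a 1,3-dipolar cycloaddition of a nitrone to an alkyne. On the nitrone, N8 carries the formal plus charge and an allyl group, and it is double-bonded to the methylene carbon C4; O1, bonded to N8, carries the formal minus charge. On the alkyne, C3 bears the methyl group, C6 bears a hydrogen, and a triple bond joins the two. Two bonds form: C4-C6 joins the methylene end of the nitrone to the hydrogen-bearing alkyne carbon, and O1-C3 joins the oxygen to the methyl-bearing carbon. C4-N8 drops to a single bond, and C6-C3 drops to a double bond. The product is drawn as a neutral five-membered ring, with no formal charge left on N8 or O1. All barriers rest on electronic energies from B3LYP-D3(BJ)/def2-SVP; the zero of every barrier is the separated molecules; the geometries are those optimised in the gas phase, and a solvent model enters by single-point energies on them. This step's barrier is 7.7 kcal/mol in the gas phase and 11.7 kcal/mol in a conductor-like polarizable continuum model of acetonitrile; that makes a shift of +4.0 kcal/mol. Taking the 473 counted steps of the class together, this change of medium moves the barrier by +3.8 kcal/mol in the median; +2.3 kcal/mol to +5.1 kcal/mol covers eight of ten steps; this step, itself counted, lies within that span. If a further step of this class is in question, add 3.8 kcal/mol to its barrier in the gas phase to estimate the one in the conductor-like model of acetonitrile, in most cases within 1.5 kcal/mol, the span's greatest distance from the median; the margin takes up the spread of the shift: how near a continuum model comes to a real solvent is another matter. For the step at hand, 7.7 kcal/mol plus 3.8 kcal/mol gives 11.5 kcal/mol; the calculation in the conductor-like model of acetonitrile gives 11.7 kcal/mol, and that leaves 0.2 kcal/mol, inside the margin; without the 3.8 kcal/mol of the rule the gap is 4.0 kcal/mol.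

How often such an estimate holds was counted on some computed cases of the class; for further cases it may hold less often.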